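This case starts from what a forecaster could see and what it could not: the structures, the bonds that change, the level and the medium were in view, and no number of the calculation was. The reaction as drawn is `[CH:4]#[N+:6][CH2-:1].C[Si](C)(C)C[C:9]#[CH:3]>>C[Si](C)(C)C[C:9]1=[CH:3][CH2:1][N:6]=[CH:4]1`. The step drawn here, read from left to right, is a 1,3-dipolar cycloaddition of a nitrile ylide to an alkyne. Partner A is `[CH:4]#[N+:6][CH2-:1]`, which bears C1, C4 and N6, and partner B is `[CH:3]#[C:9]C[Si](C)(C)C`, which bears C3 and C9. On the drawing, C1 is the methylene end of partner A and C4 is the carbon that bears hydrogen on the far side of N6. C3 is the terminal carbon of the alkyne, and C9 is the internal one, which carries the trimethylsilylmethyl group. The product as drawn holds a five-membered ring. The two bonds that form are C4-C9 and C1-C3.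

The forecaster reasoned that the methylene end C1 carried the carbanion character and would reach toward the terminal alkyne carbon C3. It judged the nitrile carbon C4 to be stiff in its linear surroundings, so its bond to C9 was expected to trail. The forecaster inferred that the group on C9 would also make the C4-C9 contact the longer of the two at the saddle point. Each of these two contacts was given a definite guessed length, with C1-C3 expected to be the shorter. With an unactivated alkyne, the forecaster expected only a moderate interaction between the occupied orbital of the dipole and the empty orbital of the alkyne. The barrier should then exceed that of an electron-poor alkyne, yet a reactive dipole and a strongly exothermic ring closure should keep it in check. The forecaster concluded with a single figure, counted from the complex of the partners. A strongly exothermic addition of this sort was expected to pass through an early transition state, with both forming bonds still long.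

Unless the sentence names something else, read every energy as electronic energy at ωB97M-V/def2-TZVP on geometries from B3LYP-D3(BJ)/def2-SVP in the gas phase and every barrier as measured from the complex of the two partners. The path has a single stage, and its saddle point has a single imaginary frequency of 436i cm-1. The calculation sets down a barrier that comes to 7.8 kcal/mol in electronic energy above the separated molecules at B3LYP-D3(BJ)/def2-SVP in the gas phase. Next comes a barrier that comes to 14.6 kcal/mol in electronic energy above the complex of the two partners at ωB97M-V/def2-TZVP//B3LYP-D3(BJ)/def2-SVP in the gas phase. The blind forecast of 11.0 kcal/mol for the barrier in electronic energy above the complex of the two partners at ωB97M-V/def2-TZVP//B3LYP-D3(BJ)/def2-SVP in the gas phase lies 3.6 kcal/mol under the calculated value. The whole step comes to a reaction energy of -89.3 kcal/mol in electronic energy between the minima at the two ends of the path at ωB97M-V/def2-TZVP//B3LYP-D3(BJ)/def2-SVP in the gas phase.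

What the saddle point costs each partner in deformation is a separate matter. The electronic distortion energy of partner B at B3LYP-D3(BJ)/def2-SVP in the gas phase, 7.7 kcal/mol, is smaller than that of partner A, 10.9 kcal/mol. Against that cost stands an electronic interaction energy of -10.7 kcal/mol between the two distorted partners at the transition state at B3LYP-D3(BJ)/def2-SVP in the gas phase.

The optimised saddle point has C4-C9 at 2.47 Å at the transition state. The forecast of 2.55 Å for C4-C9 is 0.08 Å longer than the calculated value and counts as a hit. For the second forming bond, the same structure has C1-C3 at 2.42 Å. The forecast of 2.25 Å for C1-C3 is 0.17 Å shorter than the calculated value. The ring at the close of the path has C4-C9 at 1.48 Å at the product end of the path and C1-C3 at 1.50 Å.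

The charges are IAO charges and the bond orders are of Wiberg's kind, in the IAO basis, at B3LYP-D3(BJ)/def2-SVP. The saddle point carries a C4-C9 bond order of 0.21 at the transition state and a C1-C3 bond order of 0.23. Beside them stand a C9-C3 bond order of 2.61 and an N6-C1 bond order of 1.47. Between the partners, partner A has given up 0.07 e of charge at the transition state, and partner B has taken up 0.07 e of charge at the transition state. C4-C9 has made 19% of its change in bond order at the transition state, and C1-C3 has made 22% of its change in bond order. The two forming bonds have made 20% of their change in bond order on average. As for the position of the saddle point along the path, the blind forecast that the transition state would be early holds: the saddle point is early.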